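`C/[CH:6]=[CH:4]/CO.Fc1c(F)c(F)c([C:1](=[O:5])[O:3][OH:2])c(F)c1F>>C[C@H:6]1[C@H:4](CO)[O:2]1.Fc1c(F)c(F)c([C:1]([OH:5])=[O:3])c(F)c1F`

`C/[CH:6]=[CH:4]/C.Fc1c(F)c(F)c([C:1](=[O:5])[O:3][OH:2])c(F)c1F>>C[C@@H:6]1[C@@H:4](C)[O:2]1.Fc1c(F)c(F)c([C:1]([OH:5])=[O:3])c(F)c1F`

The pair shown is made of two reactions of a single class: from left to right as drawn, an epoxidation of an alkene by a peracid (the Prilezhaev reaction) each time.

Both reactions share one partner on the left-hand side, the peracid `Fc1c(F)c(F)c([C:1](=[O:5])[O:3][OH:2])c(F)c1F`, and one product on the right-hand side, the carboxylic acid `O=C(O)c1c(F)c(F)c(F)c(F)c1F`. Beside the peracid, the hydroxymethyl member has the alkene `C/[CH:6]=[CH:4]/CO` on the left-hand side and the methyl member the alkene `C/[CH:6]=[CH:4]/C`; in each, C6 and C4 are the two carbons of the double bond, and C6 bears a methyl group. Beside the acid on the right-hand side, the hydroxymethyl member has the epoxide `C[C@@H]1O[C@H]1CO` and the methyl member the epoxide `C[C@H]1O[C@@H]1C`. Each epoxide is a three-membered ring of two carbons and one oxygen.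

The bond changes are the same in both members. The right-hand side has the new bonds C6-O2 and C4-O2, which place O2 of the peracid in the ring, and the new bond H2-O5, the hydroxyl bond of the acid. The bonds O2-H2 and O2-O3 are gone. C6-C4 drops to a single bond, C1-O5 drops to a single bond, and O3-C1 rises to a double bond.

The changed group is the one on C4: the hydroxymethyl member carries a hydroxymethyl group there, the methyl member a methyl group. In both members the group sits directly on C4, an atom whose bonds change: on an alkene carbon on the left-hand side, on a ring carbon next to O2 on the right-hand side. In the hydroxymethyl member, the hydroxyl oxygen of the group stands one carbon away from C4.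

Lower means more negative or less positive, and a lower member is named only where the two differ by more than 1.0 kcal/mol; at neither level is a structure relaxed again: reactants and products stand as optimised at B3LYP-D3(BJ)/def2-SVP; what is compared throughout is the electronic reaction energy in the gas phase; a reaction energy is, for both members, the difference between the separate, relaxed molecules of the two sides, left-hand side subtracted from right-hand side.

The hydroxymethyl member has a reaction energy of -54.2 kcal/mol at B3LYP/def2-SVP, the methyl member one of -51.9 kcal/mol, so that the hydroxymethyl member lies 2.3 kcal/mol lower.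

At B3LYP-D3(BJ)/def2-SVP, -54.2 kcal/mol is computed as the reaction energy of the hydroxymethyl member, -51.8 kcal/mol as that of the methyl member: the hydroxymethyl member is lower in reaction energy by 2.4 kcal/mol.

The methyl member's reaction energy less the hydroxymethyl member's equals the energy of an exchange on paper, in which the methyl member's reaction runs forwards and the hydroxymethyl member's backwards.

The step from B3LYP/def2-SVP to B3LYP-D3(BJ)/def2-SVP changes the reaction energy of the hydroxymethyl member by 0.0 kcal/mol and that of the methyl member by +0.1 kcal/mol; the difference reads +2.3 kcal/mol at B3LYP/def2-SVP and +2.4 kcal/mol at B3LYP-D3(BJ)/def2-SVP and so changes by 0.1 kcal/mol.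

Within the class (570 counted pairs from 412 reactions), the median sizes are 0.1 kcal/mol for the shift of a reaction energy and 0.1 kcal/mol for the change of a difference; in eight pairs out of ten the change stays at 0.2 kcal/mol or less; a lower member can be named at B3LYP/def2-SVP in 315 pairs: at B3LYP-D3(BJ)/def2-SVP the same member is lower in 309, the other in none, and the call is too close in 6; that count includes this pair.

In the case of one more pair from this class, the difference at B3LYP-D3(BJ)/def2-SVP can be put equal to the one at B3LYP/def2-SVP, a rule that is off by 0.2 kcal/mol or less eight times out of ten; the ranking is kept in 309 of 315 ranked pairs; here the difference is no steadier than a single reaction energy, whose median shift is 0.1 kcal/mol against 0.1 kcal/mol; whether either level is right in itself, these counts do not say.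

For this pair the rule is off by 0.1 kcal/mol, a miss within the 0.2 kcal/mol that covers eight pairs in ten; the hydroxymethyl member stays the lower member, at B3LYP/def2-SVP and at B3LYP-D3(BJ)/def2-SVP.

How often such an estimate holds was counted on some computed cases of the class; for further cases it may hold less often.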